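Six atoms make up the ring of reacting atoms at the saddle point of `F/[CH:4]=[CH:6]/[CH:8]=[CH2:5].Fc1cc(F)cc([CH:9]=[O:7])c1>>Fc1cc(F)cc([C@H:9]2[C@@H:4](F)[CH:6]=[CH:8][CH2:5][O:7]2)c1`: C4, C6, C8 and C5 from the diene, O7 and C9 from the aldehyde. The step drawn here, read from left to right, is a hetero-Diels-Alder reaction of a diene with a heterodienophile. In `[CH2:5]=[CH:8]/[CH:6]=[CH:4]/F` the fluorine stands on C4 and C5 is the methylene end; in `[O:7]=[CH:9]c1cc(F)cc(F)c1` C9 is the carbonyl carbon, bonded to O7 and to an aromatic ring with two fluorine atoms. Two bonds form, C4-C9 and C5-O7, so a new ring closes. C6-C8 rises to a double bond, while C4-C6, C8-C5 and C9-O7 each drop to a single bond. The drawn product, `Fc1cc(F)cc([C@@H:9]2[O:7][CH2:5][CH:8]=[CH:6][C@@H:4]2F)c1`, is a six-membered ring of five carbon atoms and one oxygen atom, with the fluorine on C4 and the aromatic ring on the neighbouring C9. The transition state on this path is endo.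

The saddle point and the minima on both sides were optimised at B3LYP-D3(BJ)/def2-SVP; each further level below is a single point on those geometries. Three questions stand open. How high is the barrier? What energy separates the two sides of the reaction? How far does each number differ from level to level?

What follows is electronic energy at B3LYP-D3(BJ)/def2-SVP in the gas phase, with each barrier counted from the separated molecules, wherever nothing else is named. For this step the calculation finds an 18.9 kcal/mol barrier in electronic energy above the separated molecules at B3LYP-D3(BJ)/def2-SVP in the gas phase. The step as a whole comes with a -21.7 kcal/mol reaction energy in electronic energy between the separate, relaxed molecules of the two sides at B3LYP-D3(BJ)/def2-SVP in the gas phase.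

The next level changes the basis set and leaves the geometries as they are. Its single points yield an 18.4 kcal/mol barrier in electronic energy above the separated molecules at B3LYP-D3(BJ)/6-31G(d)//B3LYP-D3(BJ)/def2-SVP in the gas phase. For the two sides of the reaction they yield a -21.6 kcal/mol reaction energy in electronic energy between the separate, relaxed molecules of the two sides at B3LYP-D3(BJ)/6-31G(d)//B3LYP-D3(BJ)/def2-SVP in the gas phase. In electronic energy in the gas phase, the change from B3LYP-D3(BJ)/def2-SVP to B3LYP-D3(BJ)/6-31G(d)//B3LYP-D3(BJ)/def2-SVP moves the barrier, counted from the separated molecules, by 0.5 kcal/mol: the two values count as about the same.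

The last level brings a different functional and a different basis set, again as single points on those geometries. Here the saddle point lies at a 24.0 kcal/mol barrier in electronic energy above the separated molecules at M06-2X/def2-TZVP//B3LYP-D3(BJ)/def2-SVP in the gas phase. Between the two sides the calculation places a -24.6 kcal/mol reaction energy in electronic energy between the separate, relaxed molecules of the two sides at M06-2X/def2-TZVP//B3LYP-D3(BJ)/def2-SVP in the gas phase. In electronic energy in the gas phase, the change from B3LYP-D3(BJ)/def2-SVP to M06-2X/def2-TZVP//B3LYP-D3(BJ)/def2-SVP raises the barrier, counted from the separated molecules, by 5.1 kcal/mol.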